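`C=C/[CH:1]=[CH:7]\[CH:5]=[CH:4]/[CH2:3]C1CCCC1>>C=C[CH2:1]/[CH:7]=[CH:5]\[CH:4]=[CH:3]\C1CCCC1`

`C=C/[CH:1]=[CH:7]\[CH:5]=[CH:4]/[CH2:3]C1CCC1>>C=C[CH2:1]/[CH:7]=[CH:5]\[CH:4]=[CH:3]\C1CCC1`

Each of the two reactions drawn here, read from left to right, is a [1,5]-sigmatropic hydrogen shift.

The single change between the two structures is one ring: the cyclopentyl member carries a saturated five-membered carbocycle, and the cyclobutyl member carries a saturated four-membered carbocycle. Everything else in the two drawings is identical. Each reactant is an open-chain conjugated triene: a vinyl group stands on C1, C1 is double-bonded to C7, C7 is singly bonded to C5, C5 is double-bonded to C4, and C4 is singly bonded to the methylene carbon C3. The ring is attached directly to C3 through one of its carbons. The varied group thus sits on an atom that loses a bond to hydrogen. In both reactions the H3-C3 bond breaks and the H3-C1 bond forms, which carries one hydrogen along the chain from C3 to C1. In the same step, C3-C4 and C5-C7 each rise to a double bond, and C4-C5 and C7-C1 each drop to a single bond. C1 becomes a methylene carbon between the vinyl group and C7. Each product holds a conjugated diene running from C7 through C5 and C4 to C3, with the ring on its end carbon C3.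

A barrier means, for both members, the height above the reactant at its lowest located minimum; every barrier below is computed at B3LYP-D3(BJ)/def2-SVP in the gas phase; at 1.0 kcal/mol or less a gap counts as too close to call; both kinds of energy are computed on one set of geometries, optimised at B3LYP-D3(BJ)/def2-SVP, with the harmonic frequencies from there; 298.15 K and 1 atm, ideal gas, are the conditions of the free energies. For the cyclopentyl member the barrier in electronic energy is 39.8 kcal/mol, for the cyclobutyl member it is 39.7 kcal/mol; with 0.1 kcal/mol between the two, the barriers are too close to call. The barriers in free energy are 38.8 kcal/mol for the cyclopentyl member and 37.6 kcal/mol for the cyclobutyl member; between the two lies a gap of 1.2 kcal/mol, the cyclobutyl member being the lower. Between electronic energy and free energy the two barriers move by -1.0 kcal/mol (the cyclopentyl member) and -2.1 kcal/mol (the cyclobutyl member); with its sign, as the cyclobutyl member's barrier less the cyclopentyl member's, the gap reads -0.1 kcal/mol and then -1.2 kcal/mol: a move of 1.1 kcal/mol. With 243 pairs of 139 reactions of this class counted, barriers move by 1.7 kcal/mol in the median, gaps by 0.3 kcal/mol, each taken without its sign; in eight of ten pairs the gap moves by 0.7 kcal/mol at most; the order that is called in electronic energy, in 113 pairs, stands in free energy in 102, is turned round in none and is too close to call in 11; this pair is among those counted. As for a further pair of this class, the gap in free energy is usually found within 0.7 kcal/mol of the gap in electronic energy; a single barrier is another matter: its median move, 1.7 kcal/mol, is at least twice the gap's, 0.3 kcal/mol; these numbers leave aside how near the harmonic treatment comes to the truth. Worked on this pair: a move of 1.1 kcal/mol, beyond the allowance of 0.7 kcal/mol; the order of the two is too close to call in electronic energy and called in free energy, with the cyclobutyl member the lower.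

How often such an estimate holds was counted on some computed cases of the class; for further cases it may hold less often.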